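Exam question: in the reaction `[CH:1]#[N+:8][O-:3].COC(=O)[C:7]#[N:6]>>COC(=O)[c:7]1[o:3][n:8][cH:1][n:6]1`, which bonds change between which atoms, and how high is the barrier of this step?

The ring of atoms in which the bonds change is, at the saddle point, a ring of five: C1, N8, O3, C7 and N6. The step drawn here, read from left to right, is a 1,3-dipolar cycloaddition of a nitrile oxide to a nitrile.

The nitrile oxide is `[CH:1]#[N+:8][O-:3]`. C1 carries one hydrogen and a triple bond to N8, and N8 carries O3 by a single bond. This three-atom chain bears formal charges: a positive one on N8 and a negative one on O3. The nitrile is `COC(=O)[C:7]#[N:6]`. C7 is joined by a triple bond to N6, and its other bond goes to the ester group, whose carbonyl carbon bears a doubly bonded oxygen and a methoxy group. N6 carries nothing beyond C7.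

Two bonds form, and they join the two ends of the chain to the two ends of the cyano group. C1-N6 forms between the carbon end of the nitrile oxide and the nitrogen of the cyano group. O3-C7 forms between the oxygen end of the nitrile oxide and the carbon of the cyano group. With the new ring written in localised bonds, C1-N8 drops to a double bond and N6-C7 drops to a double bond. N8-O3 is drawn single on both sides of the arrow. No bond of the ester group changes.

New in the product `COC(=O)[c:7]1[o:3][n:8][cH:1][n:6]1` is a five-membered ring of two carbons, two nitrogens and one oxygen, and the formal charges are gone: C1 now bears its hydrogen, N6 and N8, and C7 bears O3, N6 and the ester group.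

In this class two molecules meet at the saddle point; level, geometries and harmonic frequencies: B3LYP-D3(BJ)/def2-SVP, gas phase; both barriers count from the separated molecules. Zero-point energy is what a molecule's vibrations keep at absolute zero; a barrier takes in its change from starting point to saddle point. This reaction's barrier: 10.4 kcal/mol in electronic energy, 11.7 kcal/mol with zero-point energy; the correction is +1.3 kcal/mol. Four in five of 56 counted reactions of the class show a correction from +0.4 kcal/mol to +1.2 kcal/mol, median +0.7 kcal/mol. For a further reaction of the class: its electronic barrier plus 0.7 kcal/mol, margin 0.5 kcal/mol: enough in at least four of five counted reactions. This reaction's own sum, 11.1 kcal/mol, misses the computed 11.7 kcal/mol by 0.6 kcal/mol: outside the margin.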